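Let us begin with what the forecaster had in front of it: the structures, the bonds that change, the level, the medium and the question asked. It had no number of the calculation at all, neither an energy nor a length nor a charge. We draw the same thing on the board: `Fc1ccc([C:6]#[N+:7][CH2-:3])cc1.C=[C:5]=[CH2:4]>>C=[C:5]1[C:6](c2ccc(F)cc2)=[N:7][CH2:3][CH2:4]1`.

The step drawn here, read from left to right, is a 1,3-dipolar cycloaddition of a nitrile ylide to an alkene.

Partner A is `[CH2-:3][N+:7]#[C:6]c1ccc(F)cc1`, which bears C3, C6 and N7, and partner B is `C=[C:5]=[CH2:4]`, which bears C4 and C5. Reading the drawing, we see C6 carrying the fluorophenyl ring and bonded to N7, and N7 bonded to the methylene end C3. In partner B, C5 is the central carbon and C4 is one of the two methylene ends. Two bonds form, C6-C5 and C3-C4, while C5-C4 drops to a single bond and C6-N7 drops from a triple to a double bond. The product is a five-membered ring. It keeps an exocyclic methylene group on C5 and the fluorophenyl ring on C6.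

Now we follow the forecaster's reasoning. The forecaster reasoned that partner A should be a strongly nucleophilic dipole with a high-lying occupied orbital. It judged partner B to be unactivated, so the electronic match should be only moderate. The forecaster argued that the bent dipole should already be preorganised. It expected the central carbon C5 to bend readily and to keep the cost of distortion in check. From that balance the forecaster inferred a figure for the barrier above the complex of the two partners.

On the two new bonds, the forecaster expected a clear difference. The forecaster reasoned, probably mistakenly, that C3 should carry the largest occupied-orbital coefficient and be the most nucleophilic site of the dipole; in a bent nitrile ylide that site is usually the nitrile carbon, here C6. In line with its premise about C3, it reasoned that C6 should be less eager to bond because the fluorophenyl ring would delocalise its charge. The forecaster expected C3-C4 to be well advanced at the transition state and C6-C5 to be the longer bond there. The forecaster argued that two long new bonds and an exothermic ring closure should make the transition state an early one.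

Now we turn to the calculation and start at the saddle point, which has a single imaginary frequency of 334i cm-1. The path has a single stage. At the C6 end of the dipole, the optimised structure has C6-C5 at 2.39 Å at the transition state. The forecast of 2.60 Å for C6-C5 turned out 0.21 Å too long. At the C3 end, the same structure has C3-C4 at 2.60 Å. The forecast of 2.25 Å for C3-C4 turned out 0.35 Å too short. C6-C5 at the transition state, 2.39 Å, is shorter than C3-C4, 2.60 Å. For the motion across the saddle point, we note that of the stretching of the two forming bonds in the imaginary mode, C6-C5 makes up 49%. The product carries C6-C5 at 1.49 Å at the product end of the path and C3-C4 at 1.55 Å.

We need one more definition on the board: by bond order is meant the Wiberg bond order in the IAO basis, by charge the IAO charge, at B3LYP-D3(BJ)/def2-SVP. How far have the new bonds come? The saddle point shows a bond order of 0.22 for C6-C5 at the transition state and a bond order of 0.21 for C3-C4. Beside them we write C5-C4 and C3-N7, with a bond order of 1.73 for C5-C4 and a bond order of 1.48 for C3-N7. C6-C5 has covered 21% of the way to its product bond order, and C3-C4 has covered 21% of the way to its product bond order. C6-C5 and C3-C4 are about equally far along at the transition state. On average the two forming bonds stand at 21% of their change in bond order at the transition state. The blind forecast that the transition state would be early holds: the transition state is early.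

Charge moves between the partners too: partner A has given up 0.12 e of charge at the transition state, and partner B has taken up 0.12 e of charge at the transition state. Next we compare the orbital gaps of the two partners: the gap from the HOMO of partner A to the LUMO of partner B at B3LYP-D3(BJ)/def2-SVP, 5.8 eV, and the gap from the HOMO of partner B to the LUMO of partner A at B3LYP-D3(BJ)/def2-SVP, 5.8 eV, are about the same.

Now the energy. Here the level is ωB97M-V/def2-TZVP//B3LYP-D3(BJ)/def2-SVP in the gas phase, energies are told in electronic energy and a barrier is measured from the complex of the two partners, save where something else is named. Distortion has a price, and the electronic distortion energy of partner A at B3LYP-D3(BJ)/def2-SVP in the gas phase, 9.9 kcal/mol, is larger than that of partner B, 7.0 kcal/mol. Against it works the attraction of the partners, and the 9.9 kcal/mol of electronic energy to distort partner A, the 7.0 kcal/mol of electronic energy to distort partner B and the electronic interaction energy of -11.1 kcal/mol between them add up to the barrier of 5.8 kcal/mol in electronic energy above the separated molecules at B3LYP-D3(BJ)/def2-SVP in the gas phase. From one end of the path to the other, the calculation gives a -84.5 kcal/mol reaction energy in electronic energy between the minima at the two ends of the path at ωB97M-V/def2-TZVP//B3LYP-D3(BJ)/def2-SVP in the gas phase. For the step itself we write down a 12.6 kcal/mol barrier in electronic energy above the complex of the two partners at ωB97M-V/def2-TZVP//B3LYP-D3(BJ)/def2-SVP in the gas phase. The blind forecast of 11.0 kcal/mol for the barrier in electronic energy above the complex of the two partners at ωB97M-V/def2-TZVP//B3LYP-D3(BJ)/def2-SVP in the gas phase turned out 1.6 kcal/mol too low, which counts as a hit.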